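`N#Cc1ccc([C@@:2]2(C(F)(F)F)[CH2:3][C:8](=O)[O:6]2)cc1`

The bonds to be made and broken, C3-C8, C2-O6, C3-C2 and O6-C8, all stand in one labelled reaction: `N#Cc1ccc([C@@:2]2(C(F)(F)F)[CH2:3][C:8](=O)[O:6]2)cc1>>N#Cc1ccc([C:2](C(F)(F)F)=[CH2:3])cc1.O=[C:8]=[O:6]`. As drawn, from left to right, this step is a loss of carbon dioxide from a beta-lactone ([2+2] cycloreversion to an alkene).

The ring of the reactant has four atoms: C2 is joined to C3, C3 to C8, C8 to O6, and O6 back to C2. C8 is the carbonyl carbon of the lactone. It carries a doubly bonded oxygen outside the ring, and this oxygen has no label. O6 is the ring oxygen, held by single bonds to C8 and C2. C3 is a methylene carbon, with two hydrogens and its two ring bonds. C2 has no hydrogen. Its four substituents are O6, C3, a trifluoromethyl group and a benzene ring, and that benzene ring has a cyano group para to C2. These four substituents are all different, and C2 is drawn as a stereocentre with a defined configuration.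

Two bonds break: C3-C8 and C2-O6. Both are ring bonds, and they share no atom. C3-C8 joins the methylene carbon to the carbonyl carbon, and C2-O6 joins the substituted carbon to the ring oxygen. No bond forms between atoms that are apart in the reactant. The two remaining ring bonds stay in place: C3-C2 rises to a double bond, and O6-C8 rises to a double bond. The ring thereby opens into two molecules.

One is the alkene `[CH2:3]=[C:2](c1ccc(C#N)cc1)C(F)(F)F`. In it, C2 keeps the trifluoromethyl group and the cyano-bearing benzene ring, C3 keeps its two hydrogens as a methylene end, and C2 is no longer a stereocentre. The other is carbon dioxide `O=[C:8]=[O:6]`, in which C8 holds O6 and the unlabelled oxygen by double bonds. The cyano group, the benzene ring and the three carbon-fluorine bonds stand on no list of changing bonds, and they pass through the step as drawn. Both substituents other than hydrogen on the alkene side stand on C2, and C3 bears hydrogens alone.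

Counted from the minimum at the reactant end of the path, the energies are electronic, at B3LYP-D3(BJ)/def2-SVP in the gas phase; how far a bond has come is measured by the share made of its change in Wiberg bond order from end to end of the path. The step has a barrier of 39.2 kcal/mol and a reaction energy of -15.0 kcal/mol. At the saddle point C3-C8 measures 1.74 Å (bond order 0.61) and C2-O6 measures 2.21 Å (bond order 0.17). The 142 steps of its class, computed alike, have a median of 59% for how far the two breaking bonds have come at the saddle point, and eight of ten lie between 57% and 60%; here it is 59% on the mean: this step lies at that median. These steps split at their median reaction energy, -14.7 kcal/mol: the more downhill half has its saddle points at a median of 59%, the other half at 59%: within a point of each other: in this class the two halves do not part; this step is of the more downhill half. From class to class: of the 87 classes computed alike, the third whose median reaction energies are the most downhill (-107.9 kcal/mol to -31.5 kcal/mol) has its classes' saddle points at a median of 27%, the middle third 39%, the third at the uphill end (-9.5 kcal/mol to +39.7 kcal/mol) 51%; this step's class, at -14.7 kcal/mol, is of the middle third; for related steps textbooks know this direction, the more downhill the earlier the saddle point, as the Hammond postulate. Over the steps of this step's class the bond in C3-C8's place is the further along at the saddle point in 0 of every 100, the one in C2-O6's place in 98; in 2 the two are level or no call can be made; in this step C2-O6 is the further along. A next step of this step's class has 2 points to allow for around the class's median: eight of ten or more of its steps keep within that. This step's barrier is better taken from ωB97M-V/def2-TZVP, which on the same geometries gives 47.3 kcal/mol.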